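Take the methyl member as drawn: `C[C:1](=[N:4]/N)/[C:3](C)=[CH:8]/C>>C[C:1]1=[C:3](C)[CH:8](C)[N:4]1N`. Look at what sits on each reacting atom, class. C1 carries a methyl group and is double-bonded to N4. N4 carries a second nitrogen. C8 carries a methyl group and one hydrogen. C3, which stands between C1 and C8, carries the methyl group that gives this member its name.

What has to happen? C8-N4 forms, and a ring closes on C1, C3, C8 and N4, four atoms in all. As drawn, C1-C3 rises to a double bond, while C3-C8 and C1-N4 each drop to a single bond.

Now put an amino group on C3 in place of that methyl group, and you have `C/[CH:8]=[C:3](N)/[C:1](C)=[N:4]\N`. That is the one change. It sits on an atom whose bonds change, next to C8, and it stands on neither end of the new bond.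

What would you expect from these structures alone? The forecaster reasoned that the amino group would push electron density onto C8. That should make C8 more nucleophilic than in the methyl case. The forecaster pictured a polarized transition state that the amino group could support and the methyl group could not. It also expected a reward in the product, where the amino group would sit directly on the ring double bond. The forecaster expected the amino member to have the lower barrier, and it guessed a definite gap between the two members.

What follows is electronic energy at ωB97M-V/def2-TZVP on geometries from B3LYP-D3(BJ)/def2-SVP in the gas phase wherever nothing else is named, with each barrier counted from the minimum at the reactant end of the path. The blind forecast that the amino member would have the lower barrier does not hold: the barrier in electronic energy above the minimum at the reactant end of the path at ωB97M-V/def2-TZVP//B3LYP-D3(BJ)/def2-SVP in the gas phase for the amino member, 63.7 kcal/mol, is higher than that for the methyl member, 62.6 kcal/mol. Now the size of the gap. The blind forecast of 3.0 kcal/mol for the gap by which the amino member would lie below the other, both barriers taken in electronic energy above the minimum at the reactant end of the path at ωB97M-V/def2-TZVP//B3LYP-D3(BJ)/def2-SVP in the gas phase, came out 4.1 kcal/mol too large. Going from the methyl member to the amino member, the barrier in electronic energy above the minimum at the reactant end of the path at ωB97M-V/def2-TZVP//B3LYP-D3(BJ)/def2-SVP in the gas phase of the amino member lies 1.1 kcal/mol above that of the methyl member.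

Next, open up each transition state. The group sits on C3, and C3 is bonded to C8. The next bond to ask about is C8-N4. Bond orders are Wiberg bond orders in the IAO basis, at B3LYP-D3(BJ)/def2-SVP. The share of its change in bond order that C8-N4 has made at the transition state of the methyl member, 51%, and that at the transition state of the amino member, 51%, are about the same.

And where does each saddle point stand on its path? The transition state is central in both members.

Where does the step end? The reaction energy in electronic energy between the minima at the two ends of the path at ωB97M-V/def2-TZVP//B3LYP-D3(BJ)/def2-SVP in the gas phase for the amino member, 19.3 kcal/mol, is higher than that for the methyl member, 16.2 kcal/mol. At this level and between these minima, the forecast of a reward in the amino member's product does not hold.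

One further pair is there for you to weigh, taken on the geometries' own footing. The methyl member has a barrier for the methyl member of 59.9 kcal/mol in electronic energy above the minimum at the reactant end of the path at B3LYP-D3(BJ)/def2-SVP in the gas phase. The amino member comes to a barrier for the amino member of 61.2 kcal/mol in electronic energy above the minimum at the reactant end of the path at B3LYP-D3(BJ)/def2-SVP in the gas phase.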